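What the forecaster could see was the drawing of the two molecules, the bonds that change, the method and the medium. What it could not see was any number from the calculation. The step as drawn is `CCC[SiH2:3][N:4](C)[C:5](C)=[O:2]>>CCC[SiH2:3][O:2]/[C:5](C)=[N:4]/C`. Read from the left, a propyl chain ends at Si3, which carries two hydrogens and is bonded to N4. N4 also carries a methyl group and is bonded to C5. C5 carries a methyl group of its own and a double bond to O2. On the right, Si3 is bonded to O2, O2 is joined to C5 by a single bond, and C5 has a double bond to N4, which still carries its methyl group. So the Si3-O2 bond forms and the Si3-N4 bond breaks, while N4-C5 rises to a double bond and C5-O2 drops to a single bond. The propyl chain and both methyl groups stay as drawn.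

As drawn, from left to right, this step is a 1,3-shift of a silyl group from nitrogen to oxygen.

The forecaster reasoned that nothing outside the molecule would take part. It pictured a transition state with Si3 bonded to N4 and O2 at once. It expected silicon to tolerate five neighbours well. The forecaster reasoned that the bridged shape and a partial loss of amide character would cost energy. It reasoned that five-coordinate silicon and the nearby oxygen would hold the barrier well below the cost of full bond cleavage. The forecaster guessed a figure for the barrier from this balance. The forecaster mistakenly assumed that the bond being lost and the bond being made would be of comparable strength, though an Si-O bond is as a rule markedly stronger than an Si-N bond. It assumed that the two ends of the path would lie close in energy. It inferred that the transition state should be nearly symmetric and central. Both Si3-O2 and Si3-N4 should be stretched to a similar degree, and the forecaster guessed the same length for the two.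

Now to the calculation, starting with the energies. What follows is electronic energy at ωB97M-V/def2-TZVP on geometries from B3LYP-D3(BJ)/def2-SVP in the gas phase, with each barrier counted from the minimum at the reactant end of the path, wherever nothing else is named. Across the whole step the calculation gives a reaction energy of 3.7 kcal/mol at ωB97M-V/def2-TZVP//B3LYP-D3(BJ)/def2-SVP in the gas phase, in electronic energy, between the minima at the two ends of the path. At this level the two ends lie somewhat further apart in energy than the forecaster assumed. The path has a single stage. The climb along that path comes out as a barrier of 12.3 kcal/mol at ωB97M-V/def2-TZVP//B3LYP-D3(BJ)/def2-SVP in the gas phase, in electronic energy, above the minimum at the reactant end of the path. The blind forecast of 26.0 kcal/mol for the barrier in electronic energy above the minimum at the reactant end of the path at ωB97M-V/def2-TZVP//B3LYP-D3(BJ)/def2-SVP in the gas phase came out 13.7 kcal/mol too high.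

Next come the two bonds at silicon, which a chemist would look at straight away in the optimised structures. For the bond that breaks, the calculation has an Si3-N4 distance of 1.80 Å at the reactant end of the path and an Si3-N4 distance of 2.00 Å at the transition state. The forecast of 2.05 Å for Si3-N4 came out 0.05 Å too long, which counts as a hit. For the bond that forms, the computed structures have an Si3-O2 distance of 1.72 Å at the product end of the path and an Si3-O2 distance of 1.96 Å at the transition state. The forecast of 2.05 Å for Si3-O2 came out 0.09 Å too long, which counts as a hit.

Distances are one way to follow the change, and electron bookkeeping is another. For what comes next, by bond order is meant the Wiberg bond order in the IAO basis, by charge the IAO charge, at B3LYP-D3(BJ)/def2-SVP. Silicon carries a charge of 0.88 e on Si3 at the reactant end of the path and a charge of 0.91 e on Si3 at the transition state. The nitrogen has a charge of -0.43 e on N4 at the reactant end of the path and a charge of -0.35 e on N4 at the transition state. The oxygen has a charge of -0.49 e on O2 at the reactant end of the path and a charge of -0.53 e on O2 at the transition state.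

The bonds themselves come next. Around silicon the saddle point has an Si3-O2 bond order of 0.43 and an Si3-N4 bond order of 0.48. The two bonds at C5 show an N4-C5 bond order of 1.52 and a C5-O2 bond order of 1.31. How far has each bond at silicon come? Si3-O2 has covered 55% of the way to its product bond order, and Si3-N4 has covered 43% of the way to its product bond order. On average the two forming and breaking bonds stand at 49% of their change in bond order, and the calculation gives a synchronicity of 0.87 at the transition state. On where the saddle point sits along the path, the blind forecast that the transition state would be central holds: the saddle point is central.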